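`C/[C:1](N)=[C:4](/C)C[C:9](O)=[O:6]`

At the saddle point the reacting atoms C1, C4, C9 and O6 form a ring of four atoms, and the reaction as drawn is `C/[C:1](N)=[C:4](/C)C[C:9](O)=[O:6]>>C[C@:1]1(N)[O:6][C@:9]2(O)C[C@@:4]21C`. The bonds that change in this step: a carbon-carbon bond forms, a carbon-oxygen bond forms, a carbon-carbon double bond becomes a single bond and a carbon-oxygen double bond becomes a single bond; the members of its class, steps that start from one molecule, drawn from a public data set and recomputed here, share this pattern. Of a structure only the changing bonds, and which of them have an atom in common, decide on membership; 9 non-hydrogen atoms is the largest member's size.

The starting molecule is an open-chain carboxylic acid with a carbon-carbon double bond between C1 and C4. C1 bears a methyl group and an amino group. C4 bears a methyl group and a methylene group, and that methylene group links it to C9, the carbon of the acid group. C9 bears a hydroxyl group and the doubly bonded O6. The two methyl groups stand trans across the double bond as drawn. In the step, C9-C4 forms and C1-O6 forms. C1-C4 drops to a single bond, and C9-O6 drops to a single bond. The product is a bicycle whose two rings share the new bond C9-C4: a three-membered ring of C4, the methylene carbon and C9, and a four-membered ring that holds O6 as its oxygen between C1 and C9. C1 now bears the amino and methyl groups on a saturated carbon, C9 bears the hydroxyl group, and C4 bears the methyl group.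

The two barriers told here count from the minimum at the reactant end of the path; in this class one molecule passes through the saddle point; all at B3LYP-D3(BJ)/def2-SVP in the gas phase, the geometries and harmonic frequencies too. The zero-point energy is the vibrational energy left at absolute zero; the saddle point's share less the starting point's is added to the electronic barrier. This step's barrier: 62.4 kcal/mol in electronic energy, 60.8 kcal/mol with zero-point energy; the correction is -1.6 kcal/mol. In the 107 steps counted for this class the median correction is -1.6 kcal/mol, four in five from -2.5 kcal/mol to -1.0 kcal/mol; this step's correction lies inside that range. The rule to carry over: electronic barrier less 1.6 kcal/mol gives the barrier with zero-point energy, within 0.9 kcal/mol for at least four in five counted steps. Here: 62.4 kcal/mol less 1.6 kcal/mol leaves 60.8 kcal/mol, against 60.8 kcal/mol computed: 0.0 kcal/mol apart, inside the margin.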